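In the reaction `CO[C:7]1=[CH:5][C:2](=O)[C@H:1]1c1ccco1>>CO/[C:7]([CH:5]=[C:2]=O)=[CH:1]/c1ccco1`, a methoxy group sits on C7, a furan ring and one hydrogen sit on C1, a carbonyl oxygen sits on C2, and one hydrogen sits on C5. The step drawn here, read from left to right, is an electrocyclic ring opening of a cyclobutenone to a vinylketene. The reactant has a four-membered ring made up of C1, C2, C5 and C7, with the double bond of the ring between C5 and C7 and the ketone carbon at C2. C1 is bonded to the furan ring through the furan carbon next to the furan oxygen, and it is drawn as a stereocentre of defined configuration. The product is an open chain, a vinylketene, in which C2 is the central carbon of the ketene unit. Between the labelled atoms, C2-C1 breaks and no new connection appears. C2-C5 rises to a double bond. C5-C7 drops to a single bond. C7-C1 rises to a double bond, and C1 is no longer a stereocentre. Across this new double bond, the methoxy group on C7 is drawn trans to the furan ring on C1. Electronic energies in the gas phase are used throughout; by reaction energy is meant the difference between the minima at the two ends of the path; one set of geometries, optimised at B3LYP-D3(BJ)/def2-SVP, serves both levels. For this step the calculation gives a reaction energy of 0.5 kcal/mol at B3LYP-D3(BJ)/def2-SVP and of 5.6 kcal/mol at ωB97M-V/def2-TZVP; the shift is +5.1 kcal/mol. Within the class, over 127 counted steps, the median shift is +3.3 kcal/mol and eight of ten fall between +1.9 kcal/mol and +5.0 kcal/mol; this step is among those counted and lies over that span. As to a further step of the class, the class's rule gives its reaction energy at ωB97M-V/def2-TZVP as the one at B3LYP-D3(BJ)/def2-SVP plus 3.3 kcal/mol; the margin is 1.7 kcal/mol, that span's farthest reach from its median; the margin is on the shift between the two levels alone, not on how accurate either level is. Worked on this step, 0.5 kcal/mol plus 3.3 kcal/mol makes 3.8 kcal/mol; the calculation at ωB97M-V/def2-TZVP has 5.6 kcal/mol; the difference, 1.8 kcal/mol, is outside the margin.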